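`COC(=O)C[C@:5]12O[C@H:3]([CH:7]=[CH:6]1)[C:1](C(F)(F)F)=[C:9]2C(F)(F)F>>COC(=O)C[c:5]1o[cH:3][cH:7][cH:6]1.FC(F)(F)[C:1]#[C:9]C(F)(F)F`

`FC(F)(F)[C:1]1=[C:9](C(F)(F)F)[C@@:5]2(c3ccoc3)O[C@@H:3]1[CH:7]=[CH:6]2>>FC(F)(F)[C:1]#[C:9]C(F)(F)F.c1cc(-[c:5]2o[cH:3][cH:7][cH:6]2)co1`

Each of the two reactions drawn here, read from left to right, is a retro-Diels-Alder loss of an alkyne from a 7-oxanorbornadiene to a furan.

The single change between the two structures is the group on C5: a methylene carbon carrying a methyl ester in the (methoxycarbonyl)methyl member, and a furan ring joined through a carbon not adjacent to its oxygen in the 3-furyl member. Each reactant is a bicycle: a six-membered carbon ring with two double bonds, spanned by one oxygen bridge. That oxygen links the bridgehead atoms C5 and C3, and C3 carries a hydrogen. Two carbon bridges also run between the bridgeheads: C6 and C7, joined by a double bond and each bearing a hydrogen, and C1 and C9, joined by a double bond and each bearing a trifluoromethyl group. C9 is bonded to C5, and C1 to C3. In both reactions C5-C9 and C3-C1 break, and no bond forms between atoms that were unbonded in the reactant. C5-C6 and C7-C3 rise to double bonds, C6-C7 drops to a single bond, and C1-C9 rises to a triple bond. The varied group stands directly on C5, an atom that loses a bond, and stays on it in the product. The oxygen bridge remains, and with C5, C6, C7 and C3 it makes up a furan ring. The (methoxycarbonyl)methyl member gives a furan with the ester side chain on C5; the 3-furyl member gives two furan rings joined by a single bond at C5. Both release the same alkyne, with a trifluoromethyl group on each of C1 and C9.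

Gaps of 1.0 kcal/mol or less are left uncalled; the barriers are told in electronic energy, all of them at B3LYP-D3(BJ)/def2-SVP; the geometries come from the gas phase for both media; a barrier means, for both members, the height above the reactant at its lowest located minimum. For the (methoxycarbonyl)methyl member the barrier in the gas phase is 32.5 kcal/mol, for the 3-furyl member it is 28.4 kcal/mol; between the two lies a gap of 4.1 kcal/mol, the 3-furyl member being the lower. The (methoxycarbonyl)methyl member's barrier stands at 32.6 kcal/mol and the 3-furyl member's at 28.4 kcal/mol in a conductor-like polarizable continuum model of toluene; between the two lies a gap of 4.2 kcal/mol, the 3-furyl member being the lower. The (methoxycarbonyl)methyl member's barrier moves by +0.1 kcal/mol from the gas phase to the conductor-like model of toluene, the 3-furyl member's by 0.0 kcal/mol: the gap (the 3-furyl member's barrier less the (methoxycarbonyl)methyl member's) goes from -4.1 kcal/mol to -4.2 kcal/mol and so moves by 0.1 kcal/mol. Across 202 counted pairs of 157 reactions in this class, a gap moves by 0.1 kcal/mol in the median where a barrier moves by 0.1 kcal/mol (sizes alone), and by 0.2 kcal/mol or less in eight pairs of ten; counted over the 95 pairs whose gap is called in the gas phase: the same order in the conductor-like model of toluene in 93, the other order in none, too close to call in 2; this pair is one of those counted. Should a further pair of this class come up, the gap in the gas phase stands for the gap in the conductor-like model of toluene, give or take 0.2 kcal/mol in eight cases of ten; a barrier by itself moves by 0.1 kcal/mol in the median, no further than a gap (0.1 kcal/mol); the 0.2 kcal/mol comes from the spread of the gaps' moves and holds nothing of the error of the continuum model. With 0.1 kcal/mol, the move of this pair's gap lies within the 0.2 kcal/mol that eight of ten keep; the pair's order holds: the 3-furyl member has the lower barrier in the gas phase and in the conductor-like model of toluene.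

How often such an estimate holds was counted on some computed cases of the class; for further cases it may hold less often.

On the same geometries the more reliable ωB97M-V/def2-TZVP gives gas-phase barriers of 38.2 kcal/mol for the (methoxycarbonyl)methyl member and 35.7 kcal/mol for the 3-furyl member.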